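`O=c1o[cH:3][cH:5][cH:8][c:1]1F.COB(OC)[C:4]#[CH:7]>>COB(OC)[C:4]1=[CH:7][C@@H:3]2OC(=O)[C@@:1]1(F)[CH:8]=[CH:5]2`

`O=c1o[cH:3][cH:5][cH:8][c:1]1F.COc1ccc([C:4]#[CH:7])cc1>>COc1ccc([C:4]2=[CH:7][C@H:3]3OC(=O)[C@:1]2(F)[CH:8]=[CH:5]3)cc1`

The pair shown is made of two reactions of a single class: from left to right as drawn, a Diels-Alder reaction of a 2-pyrone with an alkyne each time.

Single change between the two: the group on C4. In the dimethoxyboryl member, C4 carries a boron atom with two methoxy groups; in the 4-methoxyphenyl member, it carries a benzene ring with a methoxy group para to the alkyne. Left-hand side, each time: the same fluorinated pyrone, with fluorine on C1, next to the carbonyl carbon, plus a terminal alkyne, C4 triple-bonded to C7, with the hydrogen on C7. Right-hand side: one molecule made from the two.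

The bond changes are the same in both members. Two bonds form, C1-C4 and C3-C7, both carbon-carbon single bonds. No bond breaks outright. C4-C7, triple on the left, is double on the right. C1-C8 drops to a single bond, C5-C3 drops to a single bond, and C8-C5 rises to a double bond. The product is bicyclic: a six-membered carbon ring with two double bonds, spanned by a two-atom bridge of the ring oxygen and the carbonyl carbon.

Where the group stands: directly on a reacting atom. On the left, it is attached to the alkyne carbon C4. On the right, it is attached to the same atom, now an alkene carbon bonded to C1 and double-bonded to C7.

The four reaction energies are computed at B3LYP-D3(BJ)/def2-SVP for the gas phase; for both members the reaction energy is taken between the separate, relaxed molecules of the two sides, right-hand side less left-hand side; neither kind of energy has structures of its own: structures and harmonic frequencies are those of B3LYP-D3(BJ)/def2-SVP; reaction energies are ranked with their signs, the more negative being the lower, and not ranked at 1.0 kcal/mol or less apart; the zero-point-corrected energy of a molecule is its electronic energy together with what its harmonic vibrations hold at absolute zero.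

Taken in electronic energy, the reaction energy is -35.7 kcal/mol in the dimethoxyboryl member's case and -37.5 kcal/mol in the 4-methoxyphenyl member's: a difference of 1.8 kcal/mol, and the 4-methoxyphenyl member lies lower.

In the zero-point-corrected energy the dimethoxyboryl member shows a reaction energy of -31.9 kcal/mol, the 4-methoxyphenyl member one of -33.8 kcal/mol; the difference comes to 1.9 kcal/mol, and the lower value belongs to the 4-methoxyphenyl member.

Subtracting the dimethoxyboryl member's reaction energy from the 4-methoxyphenyl member's gives the energy of a formal exchange: the 4-methoxyphenyl member's reaction forwards, the dimethoxyboryl member's backwards.

As the kind of energy changes, the dimethoxyboryl member's reaction energy shifts by +3.8 kcal/mol, the 4-methoxyphenyl member's by +3.7 kcal/mol: the difference goes from -1.8 kcal/mol to -1.9 kcal/mol, a change of 0.1 kcal/mol.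

For this class the count runs over 533 pairs, which draw on 315 reactions: the median shift of a reaction energy is 4.2 kcal/mol in size, the median change of a difference 0.2 kcal/mol; eight in ten differences change by 0.6 kcal/mol or less; of 414 pairs with a lower member in electronic energy, that member is still the lower in the zero-point-corrected energy in 393, the other one in none, and the call is too close in 21; this pair was itself counted.

For one more pair from the class, carry the difference in electronic energy over unchanged; eight times out of ten the difference in the zero-point-corrected energy lies within 0.6 kcal/mol of that; the lower member stays the lower in 393 of 414 pairs that can be ranked; single reaction energies are shifted at least twice as much, 4.2 kcal/mol against 0.2 kcal/mol in the median; the accuracy of the harmonic treatment is not what these counts test.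

Carried over unchanged, this pair's difference would be off by 0.1 kcal/mol, within the 0.6 kcal/mol allowed; in electronic energy as in the zero-point-corrected energy, the lower reaction energy belongs to the 4-methoxyphenyl member.

How often such an estimate holds was counted on some computed cases of the class; for further cases it may hold less often.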